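`O=c1o[cH:5][cH:7][c:9](-c2ccccc2)[cH:1]1.CS[C:6]#[CH:3]>>CS[C:6]1=[CH:3][C@H:5]2OC(=O)[C@@H:1]1[C:9](c1ccccc1)=[CH:7]2`

`O=c1o[cH:5][cH:7][c:9](C(F)(F)F)[cH:1]1.CS[C:6]#[CH:3]>>CS[C:6]1=[CH:3][C@H:5]2OC(=O)[C@@H:1]1[C:9](C(F)(F)F)=[CH:7]2`

The two reactions drawn here belong to one class: read from left to right, each is a Diels-Alder reaction of a 2-pyrone with an alkyne.

The phenyl member and the trifluoromethyl member differ at one position: C9 of the pyrone carries a phenyl ring in the phenyl member and a trifluoromethyl group in the trifluoromethyl member. The rest of the two drawings is the same. Each pyrone is a six-membered ring of five carbons and one oxygen; going round from the ring oxygen, the atoms are C5, C7, C9, C1 and the carbonyl carbon. The diene runs C1, C9, C7, C5, with C1 and C5 as its ends. The partner in both members is a terminal alkyne with a methylsulfanyl group on C6 and a hydrogen on C3. Two bonds form: C1-C6 and C5-C3. No connection between atoms is lost. C6-C3, a triple bond in the alkyne, drops to a double bond. Within the pyrone, C1-C9 and C7-C5 each drop to a single bond, and C9-C7 rises to a double bond. The changed group stands on C9, which receives no new bond; C9 is next to C1, an atom of the new bond, and is separated from C5 by C7. Each product is a bridged bicyclic lactone: C1 and C5 are the bridgeheads, linked by three two-atom bridges, one carrying the methylsulfanyl group, one carrying the changed group, and one made up of the carbonyl carbon and the ring oxygen.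

For either member a barrier is the height above the separated molecules; at 1.0 kcal/mol or less a gap counts as too close to call; no structure is optimised anew in the solvent model: the geometries are the gas-phase ones; all barriers here are electronic energies from one level, B3LYP-D3(BJ)/def2-SVP. In the gas phase the calculation gives 16.5 kcal/mol for the phenyl member and 15.4 kcal/mol for the trifluoromethyl member: the trifluoromethyl member has the lower barrier, by 1.1 kcal/mol. The phenyl member's barrier stands at 17.1 kcal/mol and the trifluoromethyl member's at 15.6 kcal/mol in a conductor-like polarizable continuum model of acetonitrile, a gap of 1.5 kcal/mol with the trifluoromethyl member as the lower. The change from the gas phase to the conductor-like model of acetonitrile moves the phenyl member's barrier by +0.6 kcal/mol and the trifluoromethyl member's by +0.2 kcal/mol; taken as the trifluoromethyl member's barrier less the phenyl member's, the gap is -1.1 kcal/mol in the gas phase and -1.5 kcal/mol in the conductor-like model of acetonitrile, a move of 0.4 kcal/mol. Taking the counted pairs of the class together, 533 pairs of 315 reactions, the same change of medium moves a barrier by 1.2 kcal/mol in the median and a pair's gap by 0.5 kcal/mol, sizes without sign; eight of ten gaps move by 0.9 kcal/mol or less; among the 344 pairs with a called gap in the gas phase the order is the same in the conductor-like model of acetonitrile for 308, the other way round for none and too close to call for 36; this pair is one of those counted. Where a further pair of the class comes in, the gap in the conductor-like model of acetonitrile is estimated as the gap in the gas phase, plus or minus 0.9 kcal/mol in eight cases of ten; against a gap's 0.5 kcal/mol, a barrier's own median move is 1.2 kcal/mol: twice as much or more; these numbers leave aside how near the continuum model comes to the truth. Worked on this pair: a move of 0.4 kcal/mol, within the allowance of 0.9 kcal/mol; and the order stands: the lower barrier is the trifluoromethyl member's in the gas phase and in the conductor-like model of acetonitrile.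

How often such an estimate holds was counted on some computed cases of the class; for further cases it may hold less often.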